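`C/C(N)=C(/C)[N:5]=[C:7]=O.[H][H]`

Question: how high is the barrier for adding dihydrogen across N5-C7 in `C/C(N)=C(/C)[N:5]=[C:7]=O.[H][H]>>C/C(N)=C(/C)[NH:5][CH:7]=O`, and what does the transition state look like?

The forecaster could see the two drawn reactants, the product, the list of bonds that change and the method to be used; it could see no energy, no length and no bond order from the calculation. The drawn structures say this much. Partner A is `[H][H]`, which bears Ha and Hb, and partner B is `C/C(N)=C(/C)[N:5]=[C:7]=O`, which bears N5 and C7. In the product Hb sits on N5 and Ha sits on C7, while the oxygen stays doubly bonded to C7. The new bonds are C7-Ha and N5-Hb, and the bond that breaks is Hb-Ha. The four reacting atoms form a ring of four atoms at the transition state.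

The forecaster reasoned that a four-centre addition of a nonpolar and strongly bound molecule would be thermally very demanding. It thought that the polarised cumulated system would let Ha travel as a hydride-like atom and Hb as a proton-like atom, and that this would ease the climb somewhat. The forecaster argued that the amino-substituted alkene on N5 would feed electron density toward N5 and C7, and that this should make the climb a bit harder again. The forecaster expected Hb-Ha to be stretched clearly beyond its resting length at the saddle point. It expected N5-Hb to be still long there, since to the forecaster the transfer to nitrogen would trail the transfer to carbon. The forecaster concluded that the transition state would be late, since it judged that the bond between the two hydrogens should be almost cleaved before the new bonds could pay anything back.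

Now the calculation, starting with geometry. The path runs in one stage. The bond that breaks starts as Hb-Ha at 0.76 Å at the reactant end of the path, and the optimised saddle point has Hb-Ha at 1.00 Å at the transition state. On this distance, the forecast of 1.02 Å for Hb-Ha is 0.02 Å longer than the calculated value and counts as a hit. The contact to nitrogen appears as N5-Hb at 1.42 Å, on its way to N5-Hb at 1.02 Å at the product end of the path. The blind forecast of 1.32 Å for N5-Hb at the transition state is 0.10 Å shorter than the calculated value and counts as a hit. The contact to carbon is found as C7-Ha at 1.51 Å.

The energy comes next, and a convention is needed: unless something else is named, an energy here is an electronic energy at ωB97M-V/def2-TZVP on geometries from B3LYP-D3(BJ)/def2-SVP in the gas phase, and a barrier is counted from the complex of the two partners. The climb to the saddle point comes out as a barrier of 59.8 kcal/mol in electronic energy above the complex of the two partners at ωB97M-V/def2-TZVP//B3LYP-D3(BJ)/def2-SVP in the gas phase. For this height, the blind forecast of 58.0 kcal/mol for the barrier in electronic energy above the complex of the two partners at ωB97M-V/def2-TZVP//B3LYP-D3(BJ)/def2-SVP in the gas phase lies 1.8 kcal/mol under the calculated value and counts as a hit. The other end of the path lies at a -23.2 kcal/mol reaction energy in electronic energy between the minima at the two ends of the path at ωB97M-V/def2-TZVP//B3LYP-D3(BJ)/def2-SVP in the gas phase.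

What remains is how far the bonds have come at the top. A definition is needed here: by bond order is meant the Wiberg bond order in the IAO basis, by charge the IAO charge, at B3LYP-D3(BJ)/def2-SVP. For the bond between the two hydrogens, Hb-Ha stands at 63% of its change in bond order at the transition state. For the two new bonds, C7-Ha stands at 41% of its change in bond order, and N5-Hb stands at 36% of its change in bond order. Over all three, on average the three forming and breaking bonds stand at 46% of their change in bond order. As to the position of the saddle point along the path, the blind forecast that the transition state would be late does not hold: this is a central transition state.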